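`[CH:7]#[N+:9][O-:4].C[C:2](c1ncco1)=[S:3]`

Note to self, the ring to watch: five atoms, C7, S3, C2, O4 and N9. The step as drawn is `[CH:7]#[N+:9][O-:4].C[C:2](c1ncco1)=[S:3]>>C[C@@:2]1(c2ncco2)[O:4][N:9]=[CH:7][S:3]1`. The step drawn here, read from left to right, is a 1,3-dipolar cycloaddition of a nitrile oxide to a thiocarbonyl group.

Go through the partners atom by atom. In `[CH:7]#[N+:9][O-:4]`, C7 carries its one hydrogen and is triply bonded to N9; N9 has the formal positive charge and O4 the formal negative charge. In `C[C:2](=[S:3])c1ncco1`, C2 carries a methyl group and an oxazole ring and is double-bonded to S3. On the right stands `C[C@@:2]1(c2ncco2)[O:4][N:9]=[CH:7][S:3]1`, which has no formal charges. Its new ring runs from C2 to O4, on to N9, to C7, to S3 and back to C2.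

Two bonds form, each between atoms of different partners: C7-S3 forms, and O4-C2 forms. S3-C2 drops to a single bond. C7-N9 is drawn triple on the left and double on the right. N9-O4 is drawn single on both sides. C2 ends up as a ring atom with four different neighbours: the methyl group, the oxazole ring, O4 and S3.

Two things to work out from here. Where does the transition state lie? The transition state comes at 29% of the stretch of the path in which the bonds change. For everything below, the level is B3LYP-D3(BJ)/def2-SVP in the gas phase and the energies are given in electronic energy, unless something else is named; a barrier is counted from the complex of the two partners. Also, the bond orders are of Wiberg's kind, in the IAO basis.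

Look at C7-S3 and O4-C2 at the transition state. 29% into the stretch of the path in which the bonds change, the electronic energy at B3LYP-D3(BJ)/def2-SVP in the gas phase stands at 7.8 kcal/mol above the complex of the two partners; C7-S3 is 2.37 Å long (bond order 0.32), O4-C2 is 2.50 Å long (0.16). The transition state has, in the calculation, a 7.8 kcal/mol barrier in electronic energy above the complex of the two partners at B3LYP-D3(BJ)/def2-SVP in the gas phase. Beside it stands a 10.5 kcal/mol barrier in electronic energy above the complex of the two partners at ωB97M-V/def2-TZVP//B3LYP-D3(BJ)/def2-SVP in the gas phase.

How far have the forming bonds got at the transition state, going by bond order? The two forming bonds have made 23% of their change in bond order at the transition state, on average: by that measure (under 40% early, over 60% late) it is early; where it lies on the way, in per cent of the stretch, is another measure.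

Do the two new bonds change together or one after the other? Along the path O4-C2 lags behind C7-S3. In numbers, C7-S3 reaches half of its change at 42% of the stretch of the path in which the bonds change, and O4-C2 reaches half of its change at 66% of that stretch. The path has a single stage.

Now look at C7-S3 and O4-C2 again. 98% into the stretch of the path in which the bonds change, the electronic energy at B3LYP-D3(BJ)/def2-SVP in the gas phase stands at 24.7 kcal/mol below the complex of the two partners; C7-S3 is 1.78 Å long (bond order 1.04), O4-C2 is 1.56 Å long (0.83).

The point at 98% of that stretch is not the path's end: its energy stands 4.2 kcal/mol above the minimum at the product end of the path. The calculation gives a reaction energy of -28.9 kcal/mol in electronic energy between the minima at the two ends of the path at B3LYP-D3(BJ)/def2-SVP in the gas phase. For steps of this kind the more reliable ωB97M-V/def2-TZVP puts the reaction energy about 10 kcal/mol lower than B3LYP-D3(BJ)/def2-SVP does, which would make it about -39 kcal/mol for this step.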